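Start with what is drawn: `C[Si](C)(C)O/[CH:3]=[CH:2]/[CH:4]=[CH2:6].N#C[C:8]#[C:9]C#N>>C[Si](C)(C)O[C@@H:3]1[CH:2]=[CH:4][CH2:6][C:8](C#N)=[C:9]1C#N` and `C[Si](C)(C)/[CH:3]=[CH:2]/[CH:4]=[CH2:6].N#C[C:8]#[C:9]C#N>>C[Si](C)(C)[C@@H:3]1[CH:2]=[CH:4][CH2:6][C:8](C#N)=[C:9]1C#N`. C3 and C6 are the two ends of the diene, and C8 and C9 are the alkyne carbons, each carrying a cyano group. C6-C8 and C3-C9 form, which closes a six-membered ring. C6 is a plain methylene end in both reactions. C3 carries the group that changes, so the change sits right on an atom that gains a bond. The trimethylsiloxy member has oxygen on C3 and silicon on that oxygen, while the trimethylsilyl member has silicon directly on C3.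

The forecaster argued that the barrier would depend mainly on how electron-rich the diene would be, since the alkyne with its two cyano groups should be strongly electron-poor. It reasoned that the oxygen lone pair of the trimethylsiloxy group would feed the diene directly. The trimethylsilyl group should be a weak donor that would supply no lone pair. The forecaster expected the trimethylsiloxy member to have the lower barrier, and it guessed a figure for the gap.

For the energies from here on, unless the sentence names something else, read every energy as electronic energy at ωB97M-V/def2-TZVP on geometries from B3LYP-D3(BJ)/def2-SVP in the gas phase and every barrier as measured from the separated molecules. The blind forecast that the trimethylsiloxy member would have the lower barrier holds: the barrier in electronic energy above the separated molecules at ωB97M-V/def2-TZVP//B3LYP-D3(BJ)/def2-SVP in the gas phase for the trimethylsilyl member, 15.3 kcal/mol, is higher than that for the trimethylsiloxy member, 10.8 kcal/mol. As for the size of the gap, the blind forecast of 4.0 kcal/mol for the gap by which the trimethylsiloxy member would lie below the other, both barriers taken in electronic energy above the separated molecules at ωB97M-V/def2-TZVP//B3LYP-D3(BJ)/def2-SVP in the gas phase, came out 0.5 kcal/mol too small, which counts as a hit. In the calculation, the barrier in electronic energy above the separated molecules at ωB97M-V/def2-TZVP//B3LYP-D3(BJ)/def2-SVP in the gas phase of the trimethylsilyl member lies 4.5 kcal/mol above that of the trimethylsiloxy member.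

The group sits on C3. The bond to ask about next is C3-C9. In the optimised structures, C3-C9 at the transition state of the trimethylsiloxy member, 2.64 Å, is longer than that bond at the transition state of the trimethylsilyl member, 2.48 Å. For how far each bond has come, by bond order is meant the Wiberg bond order in the IAO basis, at B3LYP-D3(BJ)/def2-SVP. On that count, the share of its change in bond order that C3-C9 has made at the transition state of the trimethylsiloxy member, 13%, is smaller than that at the transition state of the trimethylsilyl member, 21%.

The other new bond is C6-C8, at the methylene end. C6-C8 at the transition state of the trimethylsiloxy member, 2.14 Å, is shorter than that bond at the transition state of the trimethylsilyl member, 2.21 Å. The share of its change in bond order that C6-C8 has made at the transition state of the trimethylsiloxy member, 34%, and that at the transition state of the trimethylsilyl member, 31%, are about the same.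

Inside each transition state the two new bonds can also be set against each other. At the transition state of the trimethylsiloxy member, C3-C9 is less advanced than C6-C8. C6-C8 at the transition state of the trimethylsiloxy member, 2.14 Å, is shorter than C3-C9, 2.64 Å. C6-C8 at the transition state of the trimethylsilyl member, 2.21 Å, is shorter than C3-C9, 2.48 Å. As for the place of the transition state on the path, the transition state is early in both members.

Both members end in a ring with the group still on C3, `C[Si](C)(C)O[C@@H]1C=CCC(C#N)=C1C#N` and `C[Si](C)(C)[C@@H]1C=CCC(C#N)=C1C#N`. At the end of the step, the reaction energy in electronic energy between the separate, relaxed molecules of the two sides at ωB97M-V/def2-TZVP//B3LYP-D3(BJ)/def2-SVP in the gas phase for the trimethylsilyl member, -73.4 kcal/mol, is lower than that for the trimethylsiloxy member, -67.5 kcal/mol.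

The method used for the geometries gives barriers of its own. The barrier in electronic energy above the separated molecules at B3LYP-D3(BJ)/def2-SVP in the gas phase for the trimethylsiloxy member, 3.3 kcal/mol, is lower than that for the trimethylsilyl member, 9.4 kcal/mol.

Does the barrier go along with the C6-C8 distance at the transition state?

In this pair the lower barrier in electronic energy above the separated molecules at ωB97M-V/def2-TZVP//B3LYP-D3(BJ)/def2-SVP in the gas phase goes with the shorter C6-C8 distance at the transition state.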